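Start with the bonds that change in this palladium step: `[Pd:5](<-[P:6](C)(C)c1ccccc1)([Br:1])[C@H:4]([CH2:3]c1ccc(s1)/C=C/C(c1ccc(OC)cc1O)=O)C(=O)OC>>[PdH:5]<-1([Br:1])(<-[P:6](C)(c2ccccc2)C)<-[CH:3](=[CH:4]1C(OC)=O)c1ccc(s1)/C=C/C(c1c(cc(cc1)OC)O)=O`. As drawn, Pd5-H3 forms, and C3-H3 breaks; C3 joins Pd5 as part of the bound alkene. What happens here is the loss of a beta hydrogen from a palladium alkyl to the metal. At the start Pd5 bears dimethylphenylphosphine and bromide. A neural network potential named OrbMol v2 gave the structures and energies. It is not drawn, but at the start H3 and C3 are already held by Pd5, an agostic contact. On the carbon chain, C3 carries the thiophene ring and C4 carries the methyl ester. At the start C4 stands across Pd5 from P6, at the end the former H3 from Br1, and no rearranged form was computed. The bound alkene ends with its two groups on opposite sides of the double bond.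

The forecaster had the kind of step, the drawing and a short note on the start, and no number. The agostic start seemed to have paid already for most of the distortion, leaving only a short slide of H3 from C3 to Pd5 and a far lower barrier than an open alkyl would need. With C4 opposite P6, H3 had to sit opposite bromide, which looked like a good seat, as the new hydride would avoid competing with the phosphine, and the electron-rich phosphine would help the metal feed the carbon-hydrogen antibonding orbital. The ester on C4 was thought to hold Pd5-C4 a little tighter and resist the change, while the thienyl group on C3 would help by supporting developing positive charge. The product alkene, linked to both the ester and the thiophene enone and poor enough in electrons to accept them from the metal, seemed to offset much of the cost of trading an alkyl bond for a hydride and a side-on alkene, leaving the step almost thermoneutral and slightly uphill. The saddle point was pictured as fairly central but product-like at the metal, with Pd5-H3 almost finished and C3-H3 clearly stretched.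

Now the calculation, with the energies first. OrbMol v2 approximates ωB97M-V/def2-TZVPD; a small network taught at that level on similar steps corrected the electronic energies. Electronic energies include no zero-point energy, while a hydrogen moves in this step. The zero is the starting form, with gas-phase electronic energy. The step takes a climb of 1.6 kcal/mol to the saddle point. The path was followed from a single starting conformer. For the barrier the guess stood at 4.0 kcal/mol, 2.4 kcal/mol too high. Counted from the start, the final form is 4.0 kcal/mol lower. The guess of 2.0 kcal/mol for the end minus the start lay 6.0 kcal/mol too high. One barrier of the step, forward or back, is near the error of the method.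

The bonds at the metal tell the other half of the story. C3-H3 is 1.24 Å in the reactant form and 1.67 Å in the transition state, and the forecast of 1.42 Å for C3-H3 in the transition state ended up 0.25 Å too short. Pd5-H3 is 1.56 Å at the saddle point and 1.53 Å in the product form, and the guess for Pd5-H3 at the saddle, 1.61 Å, was 0.05 Å too long. Pd5-C3 runs from 2.26 Å in the reactant form to 2.24 Å at the saddle point. Pd5-C4 runs from 2.05 Å in the reactant form to 2.14 Å in the transition state and to 2.27 Å in the product form, while C4-C3 comes to 1.41 Å at the saddle, against 1.48 Å in the reactant form and 1.37 Å in the product form. Pd5-Br1 is 2.44 Å in the reactant form, 2.49 Å at the saddle point and 2.55 Å in the product form, and in the reactant form Pd5-P6 is 2.33 Å, at the saddle point 2.28 Å, in the product form 2.25 Å.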